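Consider the step `o1[cH:1][cH:2][cH:4][cH:7]1.N#CC/[N:9]=[CH:5]/c1ccccc1>>N#CC[N:9]1[C@H:7]2O[C@H:1]([CH:2]=[CH:4]2)[C@@H:5]1c1ccccc1`. In the ring on the left, the two carbons that react, C1 and C7, each carry one hydrogen and are both bonded to the ring oxygen. In the partner, C5 bears a phenyl group and N9 bears a cyanomethyl group, whose cyano group stands one carbon away from the reacting nitrogen.

The step drawn here, read from left to right, is a hetero-Diels-Alder reaction of a diene with a heterodienophile.

Two bonds form, C1-C5 and C7-N9. Within the five-membered ring, C1-C2 and C4-C7 drop to single bonds and C2-C4 rises to a double bond, while C5-N9 drops to a single bond. The product `N#CC[N:9]1[C@@H:7]2[CH:4]=[CH:2][C@@H:1](O2)[C@@H:5]1c1ccccc1` contains a six-membered ring of C1, C2, C4, C7, N9 and C5, and the oxygen bridges C1 and C7. At the saddle point the reacting atoms form a ring of six atoms, and its shape is endo, with phenyl as the reference group.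

The saddle point and the minima on both sides were optimised at B3LYP-D3(BJ)/def2-SVP in the gas phase. Every other level here is a single point on those structures. How high is the barrier at each level, and on which side of zero does the reaction energy lie?

Energies are given in electronic energy at B3LYP-D3(BJ)/def2-SVP in the gas phase and a barrier is counted from the separated molecules, unless something else is named. For the optimised saddle point, the calculation gives a barrier of 26.6 kcal/mol at B3LYP-D3(BJ)/def2-SVP in the gas phase, in electronic energy, above the separated molecules. The step as a whole carries a 2.1 kcal/mol reaction energy at B3LYP-D3(BJ)/def2-SVP in the gas phase, in electronic energy, between the separate, relaxed molecules of the two sides.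

The first single point on these structures yields a barrier of 25.5 kcal/mol at PBE0-D3(BJ)/def2-TZVP//B3LYP-D3(BJ)/def2-SVP in the gas phase, in electronic energy, above the separated molecules. From B3LYP-D3(BJ)/def2-SVP to PBE0-D3(BJ)/def2-TZVP//B3LYP-D3(BJ)/def2-SVP the barrier, counted from the separated molecules, falls by 1.1 kcal/mol; both barriers are in electronic energy in the gas phase. Between the two sides of the step, this single point places a -2.1 kcal/mol reaction energy at PBE0-D3(BJ)/def2-TZVP//B3LYP-D3(BJ)/def2-SVP in the gas phase, in electronic energy, between the separate, relaxed molecules of the two sides.

The second single point brings a barrier of 29.0 kcal/mol at ωB97X-D/6-311+G(d,p)//B3LYP-D3(BJ)/def2-SVP in the gas phase, in electronic energy, above the separated molecules. From B3LYP-D3(BJ)/def2-SVP to ωB97X-D/6-311+G(d,p)//B3LYP-D3(BJ)/def2-SVP the barrier, counted from the separated molecules, rises by 2.4 kcal/mol; both barriers are in electronic energy in the gas phase. For the two sides of the step, the same single point has a -1.4 kcal/mol reaction energy at ωB97X-D/6-311+G(d,p)//B3LYP-D3(BJ)/def2-SVP in the gas phase, in electronic energy, between the separate, relaxed molecules of the two sides.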